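`C=C[N:1]=[N+:9]=[N-:8].FC[C:3]#[CH:2]>>C=C[n:1]1[n:9][n:8][c:3](CF)[cH:2]1`

`C[Si](C)(C)C[N:1]=[N+:9]=[N-:8].FC[C:3]#[CH:2]>>C[Si](C)(C)C[n:1]1[n:9][n:8][c:3](CF)[cH:2]1`

Taken from left to right as drawn, each of the two reactions is a 1,3-dipolar cycloaddition of an azide to an alkyne.

A single group separates the vinyl member from the (trimethylsilyl)methyl member: the group on N1. In the vinyl member, N1 bears a vinyl group; in the (trimethylsilyl)methyl member, it bears a methylene carbon that carries the trimethylsilyl group. The left-hand side of each reaction holds two separate molecules: the azide, with its open chain N1, N9, N8, and the alkyne, in which C2 bears hydrogen and C3 bears the fluoromethyl group. The right-hand side holds one molecule, with a five-membered ring of N1, N9, N8, C3 and C2. This ring has two bonds that the left-hand side lacks: N1-C2 forms, and N8-C3 forms. Gone from the left-hand side are the carbon-carbon triple bond, which stands on the right as a ring bond between C2 and C3, and the formal charges on N9 and N8. The changed group sits directly on N1, an atom whose bonds change: at the end of the azide chain on the left, on a ring nitrogen on the right. In the (trimethylsilyl)methyl member, the silicon atom stands further off, with the methylene carbon between it and N1.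

Lower means further towards the negative; at 1.0 kcal/mol or less apart, two reaction energies are too close to call; at neither level is a structure relaxed again: reactants and products stand as optimised at B3LYP-D3(BJ)/def2-SVP; either member's reaction energy is a difference between the separate, relaxed molecules of the two sides: right-hand side less left-hand side; the four reaction energies are electronic energies, computed for the gas phase.

Taken at M06-2X/def2-TZVP, the reaction energy is -71.5 kcal/mol in the vinyl member's case and -76.5 kcal/mol in the (trimethylsilyl)methyl member's; the (trimethylsilyl)methyl member's reaction energy is the lower of the two, by 5.0 kcal/mol.

At ωB97M-V/def2-TZVP, -74.4 kcal/mol is computed as the reaction energy of the vinyl member, -79.7 kcal/mol as that of the (trimethylsilyl)methyl member; the (trimethylsilyl)methyl member's reaction energy is the lower of the two, by 5.3 kcal/mol.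

The difference, the (trimethylsilyl)methyl member's reaction energy less the vinyl member's, is what a formal exchange would cost or give: the (trimethylsilyl)methyl member's reaction forwards together with the vinyl member's backwards.

Putting ωB97M-V/def2-TZVP in place of M06-2X/def2-TZVP shifts the vinyl member's reaction energy by -2.9 kcal/mol and the (trimethylsilyl)methyl member's by -3.2 kcal/mol; the difference was -5.0 kcal/mol and becomes -5.3 kcal/mol: a change of 0.3 kcal/mol.

From 504 reactions of this class 697 pairs were formed and counted: a pair's difference changes by a median of 0.2 kcal/mol, against 3.5 kcal/mol for a reaction energy alone, both as sizes; in eight pairs out of ten the change is 0.4 kcal/mol or less; ranking is possible at M06-2X/def2-TZVP for 469 pairs: at ωB97M-V/def2-TZVP the ranking comes out the same in 432, opposite in none, too close to call in 37; this pair is one of the pairs counted for the class.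

Given a further pair from this class, the difference at ωB97M-V/def2-TZVP can be put equal to the one at M06-2X/def2-TZVP, a rule that is off by 0.4 kcal/mol or less eight times out of ten; in 432 of the 469 ranked pairs the lower member stays the same; single reaction energies are shifted at least twice as much, 3.5 kcal/mol against 0.2 kcal/mol in the median; what is measured is the change of level, not the error of either level.

Carried over unchanged, this pair's difference would be off by 0.3 kcal/mol, within the 0.4 kcal/mol allowed; and the (trimethylsilyl)methyl member keeps the lower reaction energy from M06-2X/def2-TZVP to ωB97M-V/def2-TZVP.

How often such an estimate holds was counted on some computed cases of the class; for further cases it may hold less often.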